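`C=C/[CH:9]=[CH:4]\[CH:2]=[CH:6]/[CH2:1]c1cccc([N+](=O)[O-])c1>>C=C[CH2:9]/[CH:4]=[CH:2]\[CH:6]=[CH:1]\c1cccc([N+](=O)[O-])c1`

`C=C/[CH:9]=[CH:4]\[CH:2]=[CH:6]/[CH2:1]C(F)(F)F>>C=C[CH2:9]/[CH:4]=[CH:2]\[CH:6]=[CH:1]\C(F)(F)F`

Read from left to right, both reactions drawn here are of one class: each is a [1,5]-sigmatropic hydrogen shift.

One group separates the two reactions: the substituent on C1 is a benzene ring in the 3-nitrophenyl member and a trifluoromethyl group in the trifluoromethyl member. In the 3-nitrophenyl member, a ring carbon is bonded to C1, and the nitro group stands meta to that carbon, two ring bonds away from it. In the trifluoromethyl member, the carbon that carries the three fluorine atoms is bonded to C1. Either group therefore sits directly on a reacting atom, the carbon that gives up H1.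

The remainder of each reactant is the same open chain of seven carbons. A terminal vinyl group is attached to C9, C4-C9 and C6-C2 are drawn as double bonds, and C1 is a saturated carbon bearing H1, a second hydrogen and the varied group.

In both reactions, H1-C1 breaks and H1-C9 forms, which carries H1 along the five-carbon span C1, C6, C2, C4, C9. Across that span, C1-C6 rises to a double bond, C6-C2 drops to a single bond, C2-C4 rises to a double bond, and C4-C9 drops to a single bond.

Each product is a seven-carbon chain with double bonds at C1-C6 and C2-C4. C9 is now a saturated carbon that links this diene to the intact vinyl group, and the varied group stands on the doubly bonded C1.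

Gaps of 1.0 kcal/mol or less are left uncalled; every barrier below is an electronic energy in the gas phase; a barrier means, for both members, the height above the reactant at its lowest located minimum; the energies at both levels rest on the geometries optimised at B3LYP-D3(BJ)/def2-SVP.

At B3LYP-D3(BJ)/def2-SVP one finds a barrier of 36.0 kcal/mol for the 3-nitrophenyl member and of 40.3 kcal/mol for the trifluoromethyl member: the 3-nitrophenyl member has the lower barrier, by 4.3 kcal/mol.

At B3LYP-D3(BJ)/def2-TZVP, the 3-nitrophenyl member has a barrier of 37.6 kcal/mol and the trifluoromethyl member one of 42.0 kcal/mol: the two lie 4.4 kcal/mol apart, and the 3-nitrophenyl member has the lower barrier.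

The barriers move by +1.6 kcal/mol for the 3-nitrophenyl member and by +1.7 kcal/mol for the trifluoromethyl member between B3LYP-D3(BJ)/def2-SVP and B3LYP-D3(BJ)/def2-TZVP; with its sign, as the trifluoromethyl member's barrier less the 3-nitrophenyl member's, the gap reads +4.3 kcal/mol and then +4.4 kcal/mol: a move of 0.1 kcal/mol.

Across 146 counted pairs of 105 reactions in this class, 1.5 kcal/mol is the median size of a barrier's move and 0.2 kcal/mol that of a gap's; eight of ten gaps move by 0.4 kcal/mol or less; 58 of the pairs have a gap that is called at B3LYP-D3(BJ)/def2-SVP: at B3LYP-D3(BJ)/def2-TZVP the order is kept in 51 of these, turned round in none and too close to call in 7; the count takes in this pair too.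

When a further pair of the class is taken up, the gap at B3LYP-D3(BJ)/def2-SVP stands for the gap at B3LYP-D3(BJ)/def2-TZVP, give or take 0.4 kcal/mol in eight cases of ten; a barrier by itself moves by 1.5 kcal/mol in the median, at least twice as far as a gap (0.2 kcal/mol); none of these numbers says how accurate either level is.

The gap of this pair moves by 0.1 kcal/mol, which lies within the 0.4 kcal/mol that covers eight cases of ten; the pair's order holds: the 3-nitrophenyl member has the lower barrier at B3LYP-D3(BJ)/def2-SVP and at B3LYP-D3(BJ)/def2-TZVP.

How often such an estimate holds was counted on some computed cases of the class; for further cases it may hold less often.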